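Which bonds have to be made and broken in `C[CH:5]=[N+:6]=[N-:4].CCN=[C:9]=[S:8]>>CC/N=[C:9]1/[C@@H:5](C)[N:6]=[N:4][S:8]1`? Two bonds form, C5-C9 and N4-S8. As drawn, none breaks outright: C5-N6 drops to a single bond, and C9-S8 drops to a single bond. The product carries a five-membered ring of C5, N6, N4, S8 and C9.

The step drawn here, read from left to right, is a 1,3-dipolar cycloaddition of a diazo compound to an isothiocyanate.

The saddle point and the minima on both sides were optimised at B3LYP-D3(BJ)/def2-SVP, and every other level you meet today is a single point on those structures. So two questions stand open. How high is the barrier at the level of the geometry? And how far does that number differ from level to level?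

What follows is electronic energy at B3LYP-D3(BJ)/def2-SVP in the gas phase, with each barrier counted from the complex of the two partners, wherever nothing else is named. The calculation gives a 17.6 kcal/mol barrier above the complex of the two partners, in electronic energy at B3LYP-D3(BJ)/def2-SVP in the gas phase. For the step as a whole you have a reaction energy of -7.7 kcal/mol between the minima at the two ends of the path, in electronic energy at B3LYP-D3(BJ)/def2-SVP in the gas phase.

What about the dispersion term? Strip that term away and you are left with a 19.0 kcal/mol barrier above the complex of the two partners, in electronic energy at B3LYP/def2-SVP//B3LYP-D3(BJ)/def2-SVP in the gas phase. Beside it stands a reaction energy of -5.9 kcal/mol between the minima at the two ends of the path, in electronic energy at B3LYP/def2-SVP//B3LYP-D3(BJ)/def2-SVP in the gas phase. At B3LYP-D3(BJ)/def2-SVP, in electronic energy, the D3(BJ) dispersion term lowers the barrier, counted from the complex of the two partners, by 1.4 kcal/mol.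

Now swap the basis set. Here you find a 16.3 kcal/mol barrier above the complex of the two partners, in electronic energy at B3LYP/6-31G(d)//B3LYP-D3(BJ)/def2-SVP in the gas phase. The step as a whole comes to a reaction energy of -10.9 kcal/mol between the minima at the two ends of the path, in electronic energy at B3LYP/6-31G(d)//B3LYP-D3(BJ)/def2-SVP in the gas phase. In electronic energy in the gas phase, the change from B3LYP-D3(BJ)/def2-SVP to B3LYP/6-31G(d)//B3LYP-D3(BJ)/def2-SVP lowers the barrier, counted from the complex of the two partners, by 1.3 kcal/mol.

What happens with a new functional and a new basis set? Next comes a 17.7 kcal/mol barrier above the complex of the two partners, in electronic energy at M06-2X/def2-TZVP//B3LYP-D3(BJ)/def2-SVP in the gas phase. For the whole step you read a reaction energy of -11.1 kcal/mol between the minima at the two ends of the path, in electronic energy at M06-2X/def2-TZVP//B3LYP-D3(BJ)/def2-SVP in the gas phase. In electronic energy in the gas phase, the change from B3LYP-D3(BJ)/def2-SVP to M06-2X/def2-TZVP//B3LYP-D3(BJ)/def2-SVP moves the barrier, counted from the complex of the two partners, by 0.1 kcal/mol: the two values count as about the same.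

Now the basis set stays and the functional changes, and you have a 16.6 kcal/mol barrier above the complex of the two partners, in electronic energy at ωB97M-V/def2-TZVP//B3LYP-D3(BJ)/def2-SVP in the gas phase. Its companion for the whole step is a reaction energy of -15.7 kcal/mol between the minima at the two ends of the path, in electronic energy at ωB97M-V/def2-TZVP//B3LYP-D3(BJ)/def2-SVP in the gas phase. In electronic energy in the gas phase, the change from B3LYP-D3(BJ)/def2-SVP to ωB97M-V/def2-TZVP//B3LYP-D3(BJ)/def2-SVP moves the barrier, counted from the complex of the two partners, by 1.0 kcal/mol: the two values count as about the same.

One level remains, with a basis set of its own. There the calculation has an 18.1 kcal/mol barrier above the complex of the two partners, in electronic energy at ωB97X-D/6-311+G(d,p)//B3LYP-D3(BJ)/def2-SVP in the gas phase. Across the step you find a reaction energy of -12.1 kcal/mol between the minima at the two ends of the path, in electronic energy at ωB97X-D/6-311+G(d,p)//B3LYP-D3(BJ)/def2-SVP in the gas phase. In electronic energy in the gas phase, the change from B3LYP-D3(BJ)/def2-SVP to ωB97X-D/6-311+G(d,p)//B3LYP-D3(BJ)/def2-SVP moves the barrier, counted from the complex of the two partners, by 0.5 kcal/mol: the two values count as about the same.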